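In the reaction `CC[C:8]#[N+:2][N-:9]C.C/[CH:6]=[CH:4]/CO>>CC[C:8]1=[N:2][N:9](C)[C@@H:4](CO)[C@@H:6]1C`, C8 of the left-hand reactant carries an ethyl group and is triply bonded to N2, which bears a formal positive charge. N9, bonded to N2, bears a formal negative charge and a methyl group. In the other reactant, a trans double bond links C6, which carries a methyl group, to C4, which carries a hydroxymethyl group. The step drawn here, read from left to right, is a 1,3-dipolar cycloaddition of a nitrile imine to an alkene. The product contains a ring of five atoms. C8-C6 and N9-C4 are the two new bonds, C8-N2 drops to a double bond and C6-C4 drops to a single bond.

The forecaster reasoned that the nitrile imine would bring high intrinsic reactivity. It expected an unactivated alkene with substituents on both carbons to push the barrier up. The forecaster judged that neither substituent would lower the frontier orbital energies of the alkene much. The forecaster reasoned that two new sigma bonds would replace two pi bonds, and it expected the step to release energy on that account.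

Unless the sentence names something else, read every energy as electronic energy at ωB97M-V/def2-TZVP on geometries from B3LYP-D3(BJ)/def2-SVP in the gas phase and every barrier as measured from the separated molecules. The calculation gives a barrier of 6.8 kcal/mol above the separated molecules, in electronic energy at ωB97M-V/def2-TZVP//B3LYP-D3(BJ)/def2-SVP in the gas phase. The blind forecast of 14.0 kcal/mol for the barrier in electronic energy above the separated molecules at ωB97M-V/def2-TZVP//B3LYP-D3(BJ)/def2-SVP in the gas phase came out 7.2 kcal/mol too high.

That count starts from the two free molecules. The partners also form a complex, the minimum at the reactant end of the path, and this offers a second zero. Counting from there yields a barrier of 11.4 kcal/mol above the complex of the two partners, in electronic energy at ωB97M-V/def2-TZVP//B3LYP-D3(BJ)/def2-SVP in the gas phase. The distance between the two zeros comes next. Counted from the complex of the two partners the barrier in electronic energy at B3LYP-D3(BJ)/def2-SVP in the gas phase is 5.3 kcal/mol higher than counted from the separated molecules. Keep basis-set superposition in mind: with a double-zeta basis, partners that sit close use each other's basis functions, so the complex and the saddle point both come out a few kcal/mol too low relative to the separated molecules.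

Next comes the level of theory, with the structures held fixed. One set of structures, the saddle point and the minima on both sides as optimised at B3LYP-D3(BJ)/def2-SVP, gives a barrier in electronic energy above the separated molecules in the gas phase of 3.7 kcal/mol at B3LYP-D3(BJ)/def2-SVP, 5.6 kcal/mol at B3LYP-D3(BJ)/def2-TZVP, 8.5 kcal/mol at M06-2X/def2-TZVP, 5.1 kcal/mol at PBE0-D3(BJ)/def2-TZVP and 6.8 kcal/mol at ωB97M-V/def2-TZVP. The first comparison keeps the functional and enlarges the basis set. Set against B3LYP-D3(BJ)/def2-SVP, B3LYP-D3(BJ)/def2-TZVP//B3LYP-D3(BJ)/def2-SVP raises the barrier, counted from the separated molecules, by 1.9 kcal/mol; both barriers are in electronic energy in the gas phase. A change of functional comes on top of that larger basis set in the next two comparisons. Set against B3LYP-D3(BJ)/def2-SVP, M06-2X/def2-TZVP//B3LYP-D3(BJ)/def2-SVP raises the barrier, counted from the separated molecules, by 4.8 kcal/mol; both barriers are in electronic energy in the gas phase. Likewise, set against B3LYP-D3(BJ)/def2-SVP, PBE0-D3(BJ)/def2-TZVP//B3LYP-D3(BJ)/def2-SVP raises the barrier, counted from the separated molecules, by 1.4 kcal/mol; both barriers are in electronic energy in the gas phase.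

Three further comparisons remain. At B3LYP-D3(BJ)/def2-SVP, in electronic energy, a conductor-like polarizable continuum model of acetonitrile in place of the gas phase raises the barrier, counted from the separated molecules, by 1.8 kcal/mol. Next, at B3LYP-D3(BJ)/def2-SVP, in electronic energy, the SMD (solvation model based on density) continuum model of acetonitrile in place of the gas phase raises the barrier, counted from the separated molecules, by 2.0 kcal/mol. Finally, at B3LYP-D3(BJ)/def2-SVP, in electronic energy, the SMD (solvation model based on density) continuum model of toluene in place of the gas phase raises the barrier, counted from the separated molecules, by 1.5 kcal/mol.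

Where does the step lead? The step has a reaction energy that comes to -62.8 kcal/mol between the minima at the two ends of the path, in electronic energy at ωB97M-V/def2-TZVP//B3LYP-D3(BJ)/def2-SVP in the gas phase. The geometry's own level returns a reaction energy that comes to -56.7 kcal/mol between the minima at the two ends of the path, in electronic energy at B3LYP-D3(BJ)/def2-SVP in the gas phase. The separated partners give a reaction energy that comes to -71.5 kcal/mol between the separate, relaxed molecules of the two sides, in electronic energy at ωB97M-V/def2-TZVP//B3LYP-D3(BJ)/def2-SVP in the gas phase. The blind forecast of -48.0 kcal/mol for the reaction energy in electronic energy between the separate, relaxed molecules of the two sides at ωB97M-V/def2-TZVP//B3LYP-D3(BJ)/def2-SVP in the gas phase came out 23.5 kcal/mol too high.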